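`FC[C:3]#[CH:8].Cl[B:4](Cl)[Cl:7]`

Which bonds must be made and broken among C3, C8, B4 and Cl7 in `FC[C:3]#[CH:8].Cl[B:4](Cl)[Cl:7]>>FC/[C:3](=[CH:8]/[Cl:7])[B:4](Cl)Cl`? As drawn, from left to right, this step is a haloboration of an alkyne, boron and the halogen adding to one side over four centres. C3-B4 and C8-Cl7 form, B4-Cl7 breaks, and the triple bond C3-C8 becomes a double bond. The alkyne `[CH:8]#[C:3]CF` is terminal: C3 carries a fluoromethyl group, and C8 carries one hydrogen. The other molecule, `Cl[B:4](Cl)[Cl:7]`, is boron trichloride, in which B4 carries three chlorine atoms, Cl7 among them, and no fourth substituent. In the product `FC/[C:3](=[CH:8]/[Cl:7])[B:4](Cl)Cl`, C3 bears B4 with its two remaining chlorine atoms, C8 bears Cl7 and its hydrogen, and Cl7 stands cis to B4 across the C3-C8 double bond. Gas phase, electronic energies, barriers from the separated molecules; the geometries come from B3LYP-D3(BJ)/def2-SVP. -7.2 kcal/mol: by so much this step's barrier moves from B3LYP/def2-SVP, 19.8 kcal/mol, to B3LYP-D3(BJ)/def2-SVP, 12.6 kcal/mol. In its class 87 steps are computed alike, median move -8.4 kcal/mol; eight of ten moves range from -11.2 kcal/mol to -6.3 kcal/mol: this step lies inside that span. For a next step computed alike, put the B3LYP-D3(BJ)/def2-SVP barrier at the B3LYP/def2-SVP barrier plus the class's median, allowance 2.8 kcal/mol: eight of ten or more of the steps counted came within the allowance. The bare distance between this step's two barriers is 7.2 kcal/mol; the class's median added gives a sum of 11.4 kcal/mol, 1.2 kcal/mol away: within the allowance. This step is itself among the 87 steps counted.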